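I read the drawing before anything else. The 4-fluorophenyl member runs like this: `C[C:8]([CH3:6])=[CH:7]/[C:2](C)=[N:5]/c1ccc(F)cc1>>C[C:8](=[CH2:6])/[CH:7]=[C:2](/C)[NH:5]c1ccc(F)cc1`. N5 carries the 4-fluorophenyl ring. C2, next to it, carries a methyl group. C8 carries two methyl carbons, and one of them is C6, the carbon that holds H6. The propyl member starts from `CCC/[N:5]=[C:2](\C)[CH:7]=[C:8](C)[CH3:6]`, with a propyl group on N5 and the rest of the skeleton unchanged. The one change sits directly on N5, the atom that receives H6.

Now I follow the bonds in the drawing. H6-C6 breaks and H6-N5 forms. C2-N5 drops to a single bond, and C7-C2 rises to a double bond. C8-C7 drops to a single bond, and C6-C8 rises to a double bond. The ring on N5 stays outside this reorganisation, and so does the propyl chain.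

What should the group do? The forecaster reasoned that N5 would acquire amine character as H6 arrived. It expected the aryl ring to take up part of the lone-pair density and to flatten the nitrogen. The forecaster thought a propyl chain would neither give density to the developing pi system nor accept it. The forecaster concluded that the aryl ring should stabilise the transition state more than the reactant imine. It guessed that the 4-fluorophenyl member would have the lower barrier, and it guessed a definite gap in that member's favour.

Unless something else is named, an energy here is an electronic energy at ωB97M-V/def2-TZVP on geometries from B3LYP-D3(BJ)/def2-SVP in the gas phase and a barrier is counted from the reactant at its lowest located minimum. On the direction of the effect, the blind forecast that the 4-fluorophenyl member would have the lower barrier does not hold: the barrier in electronic energy above the reactant at its lowest located minimum at ωB97M-V/def2-TZVP//B3LYP-D3(BJ)/def2-SVP in the gas phase for the propyl member, 27.6 kcal/mol, is lower than that for the 4-fluorophenyl member, 28.7 kcal/mol. The blind forecast of 1.5 kcal/mol for the gap by which the 4-fluorophenyl member would lie below the other, both barriers taken in electronic energy above the reactant at its lowest located minimum at ωB97M-V/def2-TZVP//B3LYP-D3(BJ)/def2-SVP in the gas phase, came out 2.6 kcal/mol too large. I write the pair down plainly: the barrier in electronic energy above the reactant at its lowest located minimum at ωB97M-V/def2-TZVP//B3LYP-D3(BJ)/def2-SVP in the gas phase of the 4-fluorophenyl member lies 1.1 kcal/mol above that of the propyl member.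

I move on to the transition states. Bond orders are Wiberg bond orders in the IAO basis, at B3LYP-D3(BJ)/def2-SVP. The bond that ends on the changed atom is H6-N5. Its partner is H6-C6. I take this pair in each member, beginning with the propyl chain: H6-C6 and H6-N5 are about equally far along at the transition state of the propyl member. I turn to the aryl ring: at the transition state of the 4-fluorophenyl member, H6-C6 and H6-N5 are about equally far along. I place each saddle point on its path: the transition state is central in both members. I compare the progress of the bonds across the pair: the two members are about the same in the mean share of their change in bond order that the two forming and breaking bonds have made, the share of its change in bond order that H6-N5 has made, the share of its change in bond order that H6-C6 has made and the synchronicity, all at the transition state.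

Where does the step end? The reaction energy in electronic energy between the reactant and the product, each at its lowest located minimum at ωB97M-V/def2-TZVP//B3LYP-D3(BJ)/def2-SVP in the gas phase for the 4-fluorophenyl member, 5.1 kcal/mol, is higher than that for the propyl member, 2.7 kcal/mol.

I set the two barriers side by side once more, on the geometry's own footing: the barrier in electronic energy above the reactant at its lowest located minimum at B3LYP-D3(BJ)/def2-SVP in the gas phase for the 4-fluorophenyl member, 24.9 kcal/mol, is higher than that for the propyl member, 23.6 kcal/mol.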